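Student: If I quote a barrier for this ring closure, how much does the number depend on the level I name with it?

Tutor: Let us begin with the molecule itself, `C[C:3](C)=[C:6](N)/[CH:4]=[CH:2]/N`. It is a chain of four reacting carbons, C3, C6, C4 and C2, drawn with two double bonds, C6-C3 and C4-C2, and a single bond C6-C4 between them. C3 is one end of the chain and carries two methyl groups. Its neighbour C6 carries an amino group. C4 bears only a hydrogen, and the other end, C2, bears a hydrogen and a second amino group.

Now look at the product, `C[C:3]1(C)[C:6](N)=[CH:4][CH:2]1N`. The two ends of the chain are joined: C3-C2 forms, and a ring closes. In the drawing, C6-C3 drops to a single bond, C6-C4 rises to a double bond, and C4-C2 drops to a single bond. One new bond, then, and three bonds that change their order. At the saddle point the reacting atoms form a ring of four atoms.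

The saddle point and the minima on both sides of it were optimised at B3LYP-D3(BJ)/def2-SVP. The other levels are single points on those same geometries. Before any energy, the convention: barriers are counted from the minimum at the reactant end of the path; unless something else is named they are given in electronic energy, in the gas phase, at B3LYP-D3(BJ)/def2-SVP.

What is open, then? How high is the barrier at the geometry's own level? Which way does each of the other levels move it, and by how much?

Take the shifts one level at a time, starting with the level whose name stands closest to that of the geometries. In the calculation, set against B3LYP-D3(BJ)/def2-SVP, B3LYP/def2-SVP//B3LYP-D3(BJ)/def2-SVP raises the barrier, counted from the minimum at the reactant end of the path, by 1.2 kcal/mol, both in electronic energy in the gas phase. Next we change both the name of the functional and the basis set: set against B3LYP-D3(BJ)/def2-SVP, M06-2X/def2-TZVP//B3LYP-D3(BJ)/def2-SVP raises the barrier, counted from the minimum at the reactant end of the path, by 3.0 kcal/mol, both in electronic energy in the gas phase. For the third level, with the same basis set as the one just named, set against B3LYP-D3(BJ)/def2-SVP, ωB97M-V/def2-TZVP//B3LYP-D3(BJ)/def2-SVP raises the barrier, counted from the minimum at the reactant end of the path, by 1.7 kcal/mol, both in electronic energy in the gas phase.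

With the shifts in hand we can turn to the barriers themselves, in the same order of levels. For this closure of C3 onto C2, on the geometries optimised at B3LYP-D3(BJ)/def2-SVP, the saddle point's and those of the minima on both sides, the barrier in electronic energy above the minimum at the reactant end of the path in the gas phase comes to 31.5 kcal/mol at B3LYP-D3(BJ)/def2-SVP, 32.6 kcal/mol at B3LYP/def2-SVP, 34.4 kcal/mol at M06-2X/def2-TZVP and 33.2 kcal/mol at ωB97M-V/def2-TZVP.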